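`C[C@H:3]1[CH:9]=[C:8](C=O)[CH2:6][C:7]1=[O:5]>>C/[CH:3]=[CH:9]/[C:8](C=O)=[CH2:6].[C-:7]#[O+:5]`

`CCOC(=O)[C:8]1=[CH:9][C@@H:3](C)[C:7](=[O:5])[CH2:6]1>>CCOC(=O)[C:8](/[CH:9]=[CH:3]/C)=[CH2:6].[C-:7]#[O+:5]`

The pair shown is made of two reactions of a single class: each time, from left to right as drawn, a cheletropic loss of carbon monoxide from a cyclic ketone to a diene.

The single change between the two structures is the group on C8: a formyl group in the formyl member, an ethoxycarbonyl group in the ethoxycarbonyl member. The left-hand side of each reaction is one molecule, a cyclic ketone with a ring of five carbon atoms. In that ring C7 carries O5, C3 carries a methyl group, and C9 and C8 share the double bond. The right-hand side is two molecules: carbon monoxide, made of C7 and O5, and an open-chain diene running from C3 through C9 and C8 to the methylene end C6. In both reactions C3-C7 and C6-C7 are gone from the right-hand side. C3-C9 rises to a double bond, C8-C6 rises to a double bond, and C9-C8 drops to a single bond. C7-O5 is drawn double on the left and triple on the right. On each side the changed group sits on C8, itself an atom whose bonds change. C8 is an end of neither broken bond: it stands next to C6, an end of C6-C7, and C9 stands between it and C3.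

Two reaction energies within 1.0 kcal/mol of each other are too close to call; otherwise the more negative one is named as the lower; right-hand side less left-hand side, taken between the separate, relaxed molecules of the two sides: that is either member's reaction energy; what is compared throughout is the electronic reaction energy at B3LYP-D3(BJ)/def2-SVP; the structures of reactants and products were optimised once, in the gas phase, and both media use them.

For the reaction energy in the gas phase the calculation returns 28.5 kcal/mol for the formyl member and 29.9 kcal/mol for the ethoxycarbonyl member; the two differ by 1.4 kcal/mol, with the formyl member the lower.

In a conductor-like polarizable continuum model of acetonitrile the formyl member shows a reaction energy of 31.5 kcal/mol, the ethoxycarbonyl member one of 32.8 kcal/mol: a difference of 1.3 kcal/mol, and the formyl member lies lower.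

Subtracting the formyl member's reaction energy from the ethoxycarbonyl member's gives the energy of a formal exchange: the ethoxycarbonyl member's reaction forwards, the formyl member's backwards.

The formyl member's reaction energy shifts by +3.0 kcal/mol between the gas phase and the conductor-like model of acetonitrile; the ethoxycarbonyl member's shifts by +2.9 kcal/mol; the difference between the two changes by 0.1 kcal/mol, from +1.4 kcal/mol to +1.3 kcal/mol.

The count for this class covers 320 pairs built from 264 reactions: one reaction energy shifts by 2.3 kcal/mol and a pair's difference by 0.4 kcal/mol (median sizes); in eight pairs out of ten the difference changes by 0.9 kcal/mol at most; a lower member is named in the gas phase in 192 pairs; in the conductor-like model of acetonitrile that member stays lower in 175, gives way in none, and the call is too close in 17; this pair was itself counted for the class.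

In the case of one more pair from this class, estimate the difference in the conductor-like model of acetonitrile by the one in the gas phase; eight times out of ten the two lie within 0.9 kcal/mol; the ranking is kept in 175 of 192 ranked pairs; a difference changes by 0.4 kcal/mol in the median, a reaction energy on its own shifts by 2.3 kcal/mol: at least twice as much; the 0.9 kcal/mol reflects how the differences scatter, not how accurate the continuum model is.

Held against that rule, this pair's difference changes by 0.1 kcal/mol, within the rule's 0.9 kcal/mol; and the formyl member keeps the lower reaction energy from the gas phase to the conductor-like model of acetonitrile.

How often such an estimate holds was counted on some computed cases of the class; for further cases it may hold less often.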